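What can be taken from the drawings alone, before any number is asked for? The step is drawn as `COC(=O)[N:2]=[N+:7]=[N-:5].COC(=O)C[C:8]#[CH:9]>>COC(=O)C[c:8]1[n:5][n:7][n:2](C(=O)OC)[cH:9]1`. The azide `COC(=O)[N:2]=[N+:7]=[N-:5]` is the same partner in every member: a methoxycarbonyl group sits on N2, N7 stands in the middle of the nitrogen chain, and N5 is its terminal atom. The alkyne `[CH:9]#[C:8]CC(=O)OC` has two reacting carbons. C9 carries a hydrogen, and C8 carries the group that varies. Two bonds form, N2-C9 and N5-C8, and no bond is drawn as breaking. The product is drawn with a ring of five atoms.

With the difluoromethyl group the same step is drawn as `COC(=O)[N:2]=[N+:7]=[N-:5].FC(F)[C:8]#[CH:9]>>COC(=O)[n:2]1[n:7][n:5][c:8](C(F)F)[cH:9]1`, with the isobutyl group as `COC(=O)[N:2]=[N+:7]=[N-:5].CC(C)C[C:8]#[CH:9]>>COC(=O)[n:2]1[n:7][n:5][c:8](CC(C)C)[cH:9]1`, and with the 2-furyl group as `COC(=O)[N:2]=[N+:7]=[N-:5].c1coc([C:8]#[CH:9])c1>>COC(=O)[n:2]1[n:7][n:5][c:8](-c2ccco2)[cH:9]1`. What, then, is attached directly to C8? In the (methoxycarbonyl)methyl and isobutyl members it is a methylene carbon, and the ester group or the branching carbon stands one atom beyond it. In the difluoromethyl member the carbon on C8 bears two fluorines and one hydrogen. In the 2-furyl member C8 is bonded to a ring carbon, the one next to the ring oxygen. The drawings therefore give a pair with a methylene carbon on C8 and two members that stand alone.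

All of that is connectivity, and connectivity gives no energy. What has to be known? How high is the barrier in each member, does the pair with the methylene carbon stay together, and which other quantity changes from member to member along with the barrier?

A height needs a reference before it means anything. The level is ωB97M-V/def2-TZVP//B3LYP-D3(BJ)/def2-SVP in the gas phase, the energies are given in electronic energy and a barrier is counted from the separated molecules, unless something else is named. Put the (methoxycarbonyl)methyl group beside the difluoromethyl group: the barrier in electronic energy above the separated molecules at ωB97M-V/def2-TZVP//B3LYP-D3(BJ)/def2-SVP in the gas phase for the difluoromethyl member, 19.3 kcal/mol, is lower than that for the (methoxycarbonyl)methyl member, 20.7 kcal/mol. Now put the isobutyl group beside the 2-furyl group: the barrier in electronic energy above the separated molecules at ωB97M-V/def2-TZVP//B3LYP-D3(BJ)/def2-SVP in the gas phase for the isobutyl member, 20.9 kcal/mol, is higher than that for the 2-furyl member, 19.7 kcal/mol. Over all four, the calculation leaves a range of 1.6 kcal/mol between the lowest and the highest value of the barrier in electronic energy above the separated molecules at ωB97M-V/def2-TZVP//B3LYP-D3(BJ)/def2-SVP in the gas phase in the series.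

What else changes across these members? Each candidate has to be looked at alone, and the reaction energy is the obvious one to try. The ring closure with the ester on the side chain delivers a reaction energy of -69.8 kcal/mol in electronic energy between the separate, relaxed molecules of the two sides at ωB97M-V/def2-TZVP//B3LYP-D3(BJ)/def2-SVP in the gas phase for the (methoxycarbonyl)methyl member. With two fluorines next to C8 the computed figure is a reaction energy of -70.8 kcal/mol in electronic energy between the separate, relaxed molecules of the two sides at ωB97M-V/def2-TZVP//B3LYP-D3(BJ)/def2-SVP in the gas phase for the difluoromethyl member. The branched chain brings a reaction energy of -67.3 kcal/mol in electronic energy between the separate, relaxed molecules of the two sides at ωB97M-V/def2-TZVP//B3LYP-D3(BJ)/def2-SVP in the gas phase for the isobutyl member. For the ring on C8 there stands a reaction energy of -68.9 kcal/mol in electronic energy between the separate, relaxed molecules of the two sides at ωB97M-V/def2-TZVP//B3LYP-D3(BJ)/def2-SVP in the gas phase for the 2-furyl member.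

Energies describe the two ends and the top of the path, but they leave its shape open. Does the saddle point look the same in every member? The two new contacts have to be measured one against the other. N2-C9 at the transition state of the (methoxycarbonyl)methyl member, 2.20 Å, and N5-C8, 2.19 Å, are about the same, and N2-C9 at the transition state of the difluoromethyl member, 2.17 Å, and N5-C8, 2.20 Å, are about the same. With the branched chain in place, N5-C8 at the transition state of the isobutyl member, 2.16 Å, is shorter than N2-C9, 2.20 Å. In the optimised structure carrying the furan-derived group, N2-C9 at the transition state of the 2-furyl member, 2.17 Å, is shorter than N5-C8, 2.24 Å.

A sceptic stops here. A distance gives where two atoms stand, and how much bond lies between them is a separate question. Bond orders are Wiberg bond orders in the IAO basis, at B3LYP-D3(BJ)/def2-SVP. How far has the system come at the saddle point? The transition state is early in all four members. On average the two forming bonds stand at 22% of their change in bond order at the transition state of the (methoxycarbonyl)methyl member, and on average the two forming bonds stand at 22% of their change in bond order at the transition state of the difluoromethyl member.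

Do the unequal lengths reappear in the bonding? The 2-furyl member is the one to test. N2-C9 has covered 22% of the way to its product bond order at the transition state of the 2-furyl member, and N5-C8 has covered 22% of the way to its product bond order. At the transition state of the 2-furyl member, N2-C9 and N5-C8 are about equally far along. The same test goes to the isobutyl member. N2-C9 has covered 22% of the way to its product bond order at the transition state of the isobutyl member, and N5-C8 has covered 24% of the way to its product bond order. N5-C8 and N2-C9 are about equally far along at the transition state of the isobutyl member.

Two members remain to be checked in the same way. At the transition state of the (methoxycarbonyl)methyl member, N5-C8 and N2-C9 are about equally far along, and at the transition state of the difluoromethyl member, N2-C9 and N5-C8 are about equally far along.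

One quantity is still open: how evenly do the two new bonds change over the whole set? The pair of members drawn with the ester and the fluorines shows a synchronicity of 0.98 at the transition state of the (methoxycarbonyl)methyl member and a synchronicity of 0.99 at the transition state of the difluoromethyl member. The remaining pair shows a synchronicity of 0.96 at the transition state of the isobutyl member and a synchronicity of 0.99 at the transition state of the 2-furyl member.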